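Notes to self on one step. Groups go down straight off the drawing: `C/[N+:9]([O-:1])=[CH:6]/c1ccc(Cl)cc1.C[C:3]#[C:2]C=O>>C[N:9]1[O:1][C:2](C=O)=[C:3](C)[C@@H:6]1c1ccc(Cl)cc1`. C6 carries one hydrogen and a para-chlorophenyl ring, and it is double-bonded to N9. N9 bears a methyl group and the formal plus charge, and O1, single-bonded to N9, has the formal minus charge. On the other molecule, C3 bears a methyl group, C2 bears the aldehyde group, and C3-C2 is the triple bond between those two carbons.

As drawn, from left to right, this step is a 1,3-dipolar cycloaddition of a nitrone to an alkyne.

The product is a five-membered ring built from N9, O1, C2, C3 and C6, with the aldehyde group still on C2, the methyl group still on C3 and the para-chlorophenyl ring still on C6. C6-C3 forms, O1-C2 forms, C6-N9 drops to a single bond, and C3-C2 is drawn as a double bond on the product side. At the saddle point the reacting atoms form a ring of five atoms. That saddle point and the minima on both sides were optimised at B3LYP-D3(BJ)/def2-SVP, and every other level below is a single point on those geometries.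

Two questions for these notes. How high is the barrier at the level of the geometry? And what do the barrier and the reaction energy read at each of the other levels?

The level is B3LYP-D3(BJ)/def2-SVP in the gas phase, the energies are given in electronic energy and a barrier is counted from the separated molecules, unless something else is named. For this saddle point the calculation arrives at a barrier that comes to 10.0 kcal/mol above the separated molecules, in electronic energy at B3LYP-D3(BJ)/def2-SVP in the gas phase. The step as a whole comes with a reaction energy that comes to -45.3 kcal/mol between the separate, relaxed molecules of the two sides, in electronic energy at B3LYP-D3(BJ)/def2-SVP in the gas phase.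

I take one functional at a time, and one basis set after the other within it.

What does a change of basis set make of the same structures? The saddle point has a barrier that comes to 14.8 kcal/mol above the separated molecules, in electronic energy at B3LYP-D3(BJ)/def2-TZVP//B3LYP-D3(BJ)/def2-SVP in the gas phase. For the whole step the calculation has a reaction energy that comes to -37.0 kcal/mol between the separate, relaxed molecules of the two sides, in electronic energy at B3LYP-D3(BJ)/def2-TZVP//B3LYP-D3(BJ)/def2-SVP in the gas phase. From B3LYP-D3(BJ)/def2-SVP to B3LYP-D3(BJ)/def2-TZVP//B3LYP-D3(BJ)/def2-SVP the barrier, counted from the separated molecules, rises by 4.8 kcal/mol; both barriers are in electronic energy in the gas phase.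

Now a second functional, keeping the basis set of the optimisation. The step shows a barrier that comes to 8.3 kcal/mol above the separated molecules, in electronic energy at PBE0-D3(BJ)/def2-SVP//B3LYP-D3(BJ)/def2-SVP in the gas phase. Its two sides are separated by a reaction energy that comes to -52.5 kcal/mol between the separate, relaxed molecules of the two sides, in electronic energy at PBE0-D3(BJ)/def2-SVP//B3LYP-D3(BJ)/def2-SVP in the gas phase. From B3LYP-D3(BJ)/def2-SVP to PBE0-D3(BJ)/def2-SVP//B3LYP-D3(BJ)/def2-SVP the barrier, counted from the separated molecules, falls by 1.7 kcal/mol; both barriers are in electronic energy in the gas phase.

The same functional next, with the basis set changed. Computed this way, the saddle point has a barrier that comes to 12.5 kcal/mol above the separated molecules, in electronic energy at PBE0-D3(BJ)/def2-TZVP//B3LYP-D3(BJ)/def2-SVP in the gas phase. The two sides of the step are separated by a reaction energy that comes to -45.9 kcal/mol between the separate, relaxed molecules of the two sides, in electronic energy at PBE0-D3(BJ)/def2-TZVP//B3LYP-D3(BJ)/def2-SVP in the gas phase. From B3LYP-D3(BJ)/def2-SVP to PBE0-D3(BJ)/def2-TZVP//B3LYP-D3(BJ)/def2-SVP the barrier, counted from the separated molecules, rises by 2.5 kcal/mol; both barriers are in electronic energy in the gas phase.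

Last comes a different functional and a different basis set in one go. This single point puts the saddle point at a barrier that comes to 11.7 kcal/mol above the separated molecules, in electronic energy at M06-2X/6-31G(d)//B3LYP-D3(BJ)/def2-SVP in the gas phase. The step as a whole carries a reaction energy that comes to -51.4 kcal/mol between the separate, relaxed molecules of the two sides, in electronic energy at M06-2X/6-31G(d)//B3LYP-D3(BJ)/def2-SVP in the gas phase. From B3LYP-D3(BJ)/def2-SVP to M06-2X/6-31G(d)//B3LYP-D3(BJ)/def2-SVP the barrier, counted from the separated molecules, rises by 1.7 kcal/mol; both barriers are in electronic energy in the gas phase.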